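`C[Se:1]CC#N.C[C:7](=[O:2])[O:8][OH:4]`

I begin with what is drawn. Se1 in `C[Se:1]CC#N` carries a methyl group and a methylene that bears the cyano group. In `C[C:7](=[O:2])[O:8][OH:4]`, O4 ends the peroxide chain. It holds H4 and is joined to O8. O8 sits on C7, which also carries a methyl group and the double bond to O2. I write out the whole step: `C[Se:1]CC#N.C[C:7](=[O:2])[O:8][OH:4]>>C[Se@@:1](CC#N)=[O:4].C[C:7]([OH:2])=[O:8]`. The step drawn here, read from left to right, is an oxidation of a selenide to the selenoxide by a peracid.

Now the bookkeeping. Se1-O4 forms and H4-O2 forms. O4-H4 breaks and O4-O8 breaks. C7-O2 drops to a single bond, and O8-C7 rises to a double bond.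

What should that cost? The forecaster pictured a single cyclic transfer of O4 to Se1. The forecaster reasoned that Se1 should attack the weak O4-O8 bond readily. The forecaster reasoned that the cyano group should pull density from Se1 and raise the barrier somewhat. The methyl group on Se1 should partly compensate. The forecaster assumed that the relay of H4 to O2 would be cheap. The forecaster expected the step to run strongly downhill. It reasoned that a weak oxygen-oxygen single bond would give way to a strong selenium-oxygen bond. It reasoned that the new oxygen-hydrogen bond would be stronger than the old one.

I need a reference point. Energies are given in electronic energy at ωB97M-V/def2-TZVP//B3LYP-D3(BJ)/def2-SVP in the gas phase, unless something else is named, and a barrier is counted from the separated molecules. For the saddle point, the calculation arrives at a barrier in electronic energy above the separated molecules at ωB97M-V/def2-TZVP//B3LYP-D3(BJ)/def2-SVP in the gas phase that comes to 15.9 kcal/mol. The blind forecast of 13.0 kcal/mol for the barrier in electronic energy above the separated molecules at ωB97M-V/def2-TZVP//B3LYP-D3(BJ)/def2-SVP in the gas phase was 2.9 kcal/mol too low.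

I commit to that start and change the kind of energy. With zero-point energy I reach a barrier in electronic energy with zero-point energy above the separated molecules at ωB97M-V/def2-TZVP//B3LYP-D3(BJ)/def2-SVP in the gas phase that comes to 15.3 kcal/mol. Enthalpy comes next, with a barrier in enthalpy above the separated molecules at ωB97M-V/def2-TZVP//B3LYP-D3(BJ)/def2-SVP in the gas phase that comes to 15.5 kcal/mol. Then free energy, where I find a barrier in free energy (harmonic, 1 atm) above the separated molecules at ωB97M-V/def2-TZVP//B3LYP-D3(BJ)/def2-SVP in the gas phase that comes to 25.5 kcal/mol.

The low modes need a word. In the treatment after Grimme, each vibration's entropy lies between that of a harmonic oscillator and that of a free rotor, and the softer the vibration, the closer to the rotor, while zero-point energy and enthalpy stay harmonic. That treatment brings a barrier in free energy (low modes after Grimme, 1 atm) above the separated molecules at ωB97M-V/def2-TZVP//B3LYP-D3(BJ)/def2-SVP in the gas phase that comes to 27.4 kcal/mol.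

Now the standard state. The harmonic route gives a barrier in free energy (harmonic, 1 M) above the separated molecules at ωB97M-V/def2-TZVP//B3LYP-D3(BJ)/def2-SVP in the gas phase that comes to 23.6 kcal/mol. The route after Grimme gives a barrier in free energy (low modes after Grimme, 1 M) above the separated molecules at ωB97M-V/def2-TZVP//B3LYP-D3(BJ)/def2-SVP in the gas phase that comes to 25.5 kcal/mol.

I keep the geometries and change the method. On the geometries optimised at B3LYP-D3(BJ)/def2-SVP, the saddle point's and those of the minima on both sides, the barrier in electronic energy above the separated molecules in the gas phase comes to 4.5 kcal/mol at B3LYP-D3(BJ)/def2-SVP, 4.2 kcal/mol at B3LYP-D3(BJ)/6-31G(d), 4.3 kcal/mol at B3LYP-D3(BJ)/def2-TZVP, 18.5 kcal/mol at M06-2X/def2-TZVP and 15.9 kcal/mol at ωB97M-V/def2-TZVP. I check each step away from the starting method. Going from B3LYP-D3(BJ)/def2-SVP to B3LYP-D3(BJ)/6-31G(d)//B3LYP-D3(BJ)/def2-SVP, in electronic energy in the gas phase, moves the barrier, counted from the separated molecules, by 0.3 kcal/mol, which counts as about the same. Going from B3LYP-D3(BJ)/def2-SVP to B3LYP-D3(BJ)/def2-TZVP//B3LYP-D3(BJ)/def2-SVP, in electronic energy in the gas phase, moves the barrier, counted from the separated molecules, by 0.2 kcal/mol, which counts as about the same. Going from B3LYP-D3(BJ)/def2-SVP to M06-2X/def2-TZVP//B3LYP-D3(BJ)/def2-SVP, in electronic energy in the gas phase, raises the barrier, counted from the separated molecules, by 14.0 kcal/mol.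

Where does the step lead? I find a reaction energy of -41.7 kcal/mol in electronic energy between the minima at the two ends of the path at ωB97M-V/def2-TZVP//B3LYP-D3(BJ)/def2-SVP in the gas phase. I note a reaction energy of -39.6 kcal/mol in electronic energy between the minima at the two ends of the path at B3LYP-D3(BJ)/def2-SVP in the gas phase. I also have a reaction energy of -28.8 kcal/mol in electronic energy between the separate, relaxed molecules of the two sides at ωB97M-V/def2-TZVP//B3LYP-D3(BJ)/def2-SVP in the gas phase. The blind forecast of -52.0 kcal/mol for the reaction energy in electronic energy between the separate, relaxed molecules of the two sides at ωB97M-V/def2-TZVP//B3LYP-D3(BJ)/def2-SVP in the gas phase was 23.2 kcal/mol too low.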